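Question: in the step `O=[N+]([O-])/[CH:9]=[CH:6]/[CH:2]=[CH2:4].CCC(=O)[C:5](C)=[CH2:1]>>CCC(=O)[C@@:5]1(C)[C@@H:9]([N+](=O)[O-])[CH:6]=[CH:2][CH2:4][CH2:1]1`, where partner A is `[CH2:4]=[CH:2]/[CH:6]=[CH:9]/[N+](=O)[O-]`, which bears C2, C4, C6 and C9, and partner B is `[CH2:1]=[C:5](C)C(=O)CC`, which bears C1 and C5, which bonds change, in what sequence, and how high is the barrier?

Answer: the calculation has the HOMO of partner A at -7.6 eV at B3LYP-D3(BJ)/def2-SVP and the LUMO of partner A at -2.9 eV at B3LYP-D3(BJ)/def2-SVP. Beside these stand the HOMO of partner B at -6.8 eV at B3LYP-D3(BJ)/def2-SVP and the LUMO of partner B at -1.5 eV at B3LYP-D3(BJ)/def2-SVP. Which filled orbital lies closer to which empty one? The gap from the HOMO of partner A to the LUMO of partner B at B3LYP-D3(BJ)/def2-SVP, 6.1 eV, is larger than the gap from the HOMO of partner B to the LUMO of partner A at B3LYP-D3(BJ)/def2-SVP, 3.9 eV.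

The step drawn here, read from left to right, is a Diels-Alder reaction.

The drawn structures give the bond changes. Two bonds form, C4-C1 and C9-C5, and a six-membered ring closes. C2-C6 rises to a double bond, while C4-C2, C6-C9 and C1-C5 each drop to a single bond. C4 and C1 are methylene ends. C9 carries the nitro group, and C5 carries a methyl group and the propanoyl group. Two questions are open: do the new bonds grow in concert, and which of them has come further at the transition state?

At that point the reacting atoms form a ring of six atoms, and the shape is endo. The saddle point, with a single imaginary frequency of 454i cm-1, has lengths of 2.01 Å for C4-C1 and 2.69 Å for C9-C5 at the transition state. How far has each bond come? The bond orders are of Wiberg's kind, in the IAO basis and the charges are IAO charges, at B3LYP-D3(BJ)/def2-SVP. The same structure has C4-C1 with a bond order of 0.49 at the transition state and C9-C5 with a bond order of 0.16. C4-C1 has made 48% of its change in bond order, and C9-C5 has made 17% of its change in bond order. Along the path C4-C1 changes before C9-C5, and along the path the bonds change in one stage. Where does this structure lie between reactant and product? The two forming bonds have made 33% of their change in bond order on average at the transition state, and the transition state is early.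

How high is the climb? Unless something else is named, barriers are counted from the separated molecules and given in electronic energy, in the gas phase, at ωB97M-V/def2-TZVP//B3LYP-D3(BJ)/def2-SVP. The calculation arrives at a barrier of 14.8 kcal/mol at ωB97M-V/def2-TZVP//B3LYP-D3(BJ)/def2-SVP in the gas phase, in electronic energy, above the separated molecules.

What does it cost to bend each partner into shape? The electronic distortion energy of partner B at B3LYP-D3(BJ)/def2-SVP in the gas phase, 11.8 kcal/mol, is smaller than that of partner A, 18.1 kcal/mol. The 18.1 kcal/mol of electronic energy to distort partner A, the 11.8 kcal/mol of electronic energy to distort partner B and the electronic interaction energy of -24.8 kcal/mol between them add up to the barrier of 5.1 kcal/mol in electronic energy above the separated molecules at B3LYP-D3(BJ)/def2-SVP in the gas phase.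

Where does the step end? Its end point comes with a -45.7 kcal/mol reaction energy at ωB97M-V/def2-TZVP//B3LYP-D3(BJ)/def2-SVP in the gas phase, in electronic energy, between the separate, relaxed molecules of the two sides.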